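In `CC(=O)[C:5]1=[C:4](C)[C@@H:3]2CC[C@H:2]1[C:9]2=[O:1]>>CC(=O)[C:5]1=[CH:2]CC[CH:3]=[C:4]1C.[C-:9]#[O+:1]` the bonds to break are C3-C9 and C2-C9, and no new pair of atoms has to be joined. The step drawn here, read from left to right, is a cheletropic loss of carbon monoxide from a cyclic ketone to a diene. The ketone is a bicycle: a six-membered carbon ring, made of C2, C5, C4, C3 and two methylene carbons, is spanned between C2 and C3 by the carbonyl carbon C9, which carries O1. C2 and C3 each bear one hydrogen and are drawn as stereocentres. C5 and C4 share the double bond of the ketone; C5 carries an acetyl group and C4 a methyl group. With C9 gone, C3-C4 rises to a double bond and C5-C2 rises to a double bond, while C4-C5 drops to a single bond. In the diene, neither C2 nor C3 is a stereocentre, and the two double bonds are linked through C4-C5. C9-O1, a double bond in the ketone, is a triple bond in the departing molecule, with a formal minus charge on C9 and a formal plus charge on O1. The zero of every barrier is the reactant at its lowest located minimum; the geometries are those optimised in the gas phase, and a solvent model enters by single-point energies on them; one level serves throughout, B3LYP-D3(BJ)/def2-SVP, and the energies are electronic. This step's barrier is 35.8 kcal/mol in the gas phase and 37.7 kcal/mol in a conductor-like polarizable continuum model of acetonitrile: a change of +1.9 kcal/mol. In the class as counted, 453 steps, eight of ten shifts lie from +1.0 kcal/mol to +2.4 kcal/mol, around a median of +1.9 kcal/mol; this step, itself counted, lies within that span. When a further step of the class is taken up, its barrier in the gas phase plus 1.9 kcal/mol stands for the one in the conductor-like model of acetonitrile, the margin being 0.9 kcal/mol, the span's greatest distance from the median; the margin takes up the spread of the shift: how near a continuum model comes to a real solvent is another matter. Put to this step, the rule gives 35.8 kcal/mol plus 1.9 kcal/mol, or 37.7 kcal/mol: to the tenth the barrier computed in the conductor-like model of acetonitrile; without the 1.9 kcal/mol of the rule the gap is 1.9 kcal/mol.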